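`[OH+]=C(/[CH:9]=[CH:1]/F)/[CH:3]=[CH:2]/c1ccccc1`

One bond to make, C1-C2, and none to break: `[OH+]=C(/[CH:9]=[CH:1]/F)/[CH:3]=[CH:2]/c1ccccc1>>OC1=[CH:3][C@H:2](c2ccccc2)[C@@H:1](F)[CH+:9]1`.

Left side. The central carbon carries no label in the drawing. It is joined to the oxygen by a double bond, and that oxygen bears a hydrogen and the formal plus charge. Two arms hang on this carbon. One arm runs through C9 to C1, with a double bond between those two atoms, a hydrogen on each and a fluorine on C1. The other arm runs through C3 to C2, again with a double bond between the two atoms and a hydrogen on each, and with a phenyl ring on C2. So C1 and C2 are the outer ends of the two arms, each two bonds away from the central carbon.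

Right side. The drawing holds a five-membered ring of carbon atoms, with the phenyl ring and the fluorine as substituents. Going round it: the central carbon, C3, C2, C1, C9, and back to the central carbon. The fluorine is still on C1 and the phenyl ring still on C2, and both of these carbons are drawn as stereocentres. The central carbon now bears a hydroxyl group and a double bond to C3, and the formal plus charge stands on C9.

Convention for later: the bond orders are of Wiberg's kind, in the IAO basis. C1-C9 drops to a single bond. C3-C2 drops to a single bond as well.

The step drawn here, read from left to right, is a Nazarov cyclisation. The path runs in one stage.

For the energies, what follows is electronic energy at B3LYP-D3(BJ)/def2-SVP in the gas phase wherever nothing else is named, with each barrier counted from the minimum at the reactant end of the path.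

Now the path. The atoms to watch are C1 and C2, the two arm ends. 3% into the stretch of the path in which the bonds change, the electronic energy at B3LYP-D3(BJ)/def2-SVP in the gas phase stands at 9.4 kcal/mol above the minimum at the reactant end of the path; C1-C2 is 2.63 Å long (bond order 0.06).

At what point of the stretch has C1-C2 come to the middle of its change? C1-C2 is half changed at 74% of the stretch of the path in which the bonds change.

How high is the climb from the reactant end? The computed climb is a barrier of 26.2 kcal/mol in electronic energy above the minimum at the reactant end of the path at B3LYP-D3(BJ)/def2-SVP in the gas phase. Right beside it stands a barrier of 22.4 kcal/mol in electronic energy above the minimum at the reactant end of the path at ωB97M-V/def2-TZVP//B3LYP-D3(BJ)/def2-SVP in the gas phase.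

Where does the transition state lie? The transition state comes at 79% of the stretch of the path in which the bonds change.

Back to C1 and C2. 79% into the stretch of the path in which the bonds change, the electronic energy at B3LYP-D3(BJ)/def2-SVP in the gas phase stands at 26.2 kcal/mol above the minimum at the reactant end of the path; C1-C2 is 1.88 Å long (bond order 0.54).

At 79% of that stretch the path is not yet at its end: the energy there lies 2.8 kcal/mol above the minimum at the product end of the path. The calculation gives a reaction energy of 23.4 kcal/mol in electronic energy between the minima at the two ends of the path at B3LYP-D3(BJ)/def2-SVP in the gas phase.

How far has the bond change come at the transition state? Judged by how far the bond change has come at the transition state, 62% (under 40% early, over 60% late), the transition state is late; the per cent of the stretch says where it lies on the way, which is another measure.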